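`CC(C)C[C:1]#[CH:7].C[B:3](Cl)[Cl:8]`

I have to form C1-B3, form C7-Cl8 and break B3-Cl8 in `CC(C)C[C:1]#[CH:7].C[B:3](Cl)[Cl:8]>>CC(C)C/[C:1](=[CH:7]/[Cl:8])[B:3](C)Cl`. The step drawn here, read from left to right, is a haloboration of an alkyne, boron and the halogen adding to one side over four centres. I read the left side now. C1 is the inner alkyne carbon and carries the branched chain. C7 is the terminal alkyne carbon and carries one hydrogen. C1-C7 is drawn triple. B3 carries a methyl group and two chlorines, and Cl8 is one of those two. Now I read the right side. C1-C7 is drawn double. C1 holds the chain and B3. C7 holds Cl8 and its hydrogen. B3 keeps its methyl group and the other chlorine. B3 has three neighbours on each side of the arrow. The drawn double bond puts B3 and Cl8 on one side. The chain is unchanged in the drawing: its two methyl groups and the methylene on C1 stay as they are. So the change sits at four atoms: C1, C7, B3 and Cl8. I will track their bonds along the path.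

I fix my conventions now. By bond order is meant the Wiberg bond order in the IAO basis. Unless something else is named, an energy here is an electronic energy at B3LYP-D3(BJ)/def2-SVP in the gas phase, and a barrier is counted from the complex of the two partners.

I start with the two bonds at B3, C1-B3 and B3-Cl8, and keep C7-Cl8 in view. 1% into the stretch of the path in which the bonds change, the electronic energy at B3LYP-D3(BJ)/def2-SVP in the gas phase stands at 8.4 kcal/mol above the complex of the two partners; C1-B3 is 2.52 Å long (bond order 0.09), C7-Cl8 is 2.91 Å long (0.00), B3-Cl8 is 1.79 Å long (1.11).

Now the summit. Where does the transition state lie? The transition state comes at 36% of the stretch of the path in which the bonds change. How high is it? In the calculation, the saddle point carries a 22.0 kcal/mol barrier in electronic energy above the complex of the two partners at B3LYP-D3(BJ)/def2-SVP in the gas phase. A second level gives a 23.3 kcal/mol barrier in electronic energy above the complex of the two partners at ωB97M-V/def2-TZVP//B3LYP-D3(BJ)/def2-SVP in the gas phase. How far have the three bonds come there? The three forming and breaking bonds have made 43% of their change in bond order at the transition state, on average: by that measure (under 40% early, over 60% late) it is central; where it lies on the way, in per cent of the stretch, is another measure. And how does C1-B3 stand against the two bonds at Cl8 at that point? At the transition state, C1-B3 is further along than C7-Cl8, and at the transition state, C1-B3 is further along than B3-Cl8.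

Do C7-Cl8 and B3-Cl8 change together or one after the other? Along the path C7-Cl8 and B3-Cl8 change together. Where does each bond reach the midpoint of its change? C1-B3 reaches half of its change at 30% of the stretch of the path in which the bonds change; C7-Cl8 reaches half of its change at 43% of that stretch; B3-Cl8 reaches half of its change at 44% of that stretch. I note this for the whole route. The path runs in one stage.

I follow Cl8 onward, with C7-Cl8 and B3-Cl8 in view. 75% into the stretch of the path in which the bonds change, the electronic energy at B3LYP-D3(BJ)/def2-SVP in the gas phase stands at 0.3 kcal/mol above the complex of the two partners; C1-B3 is 1.57 Å long (bond order 0.93), C7-Cl8 is 1.80 Å long (0.97), B3-Cl8 is 2.59 Å long (0.16). At 75% of that stretch the path is not yet at its end: the energy there lies 7.7 kcal/mol above the minimum at the product end of the path. The whole step comes to a -7.4 kcal/mol reaction energy in electronic energy between the minima at the two ends of the path at B3LYP-D3(BJ)/def2-SVP in the gas phase.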